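In `CS[C:5](=[S:7])[O:8][C:4]1([CH:3](C)C)CCC1>>CS[C:5]([SH:7])=[O:8].C[C:3](C)=[C:4]1CCC1` I have to make H3-S7 and break H3-C3 and C4-O8. As drawn, from left to right, this step is a Chugaev elimination. I start with what the drawing gives me. C5 carries the methylthio group, O8 and S7, with S7 double-bonded to it. O8 is bonded to C4, a member of a four-membered carbon ring. C3 is bonded to C4 and carries two methyl groups and H3. So H3 has to pass from C3 to S7. C3-C4 rises to a double bond. O8-C5 rises to a double bond. C5-S7 drops to a single bond. The products are two separate molecules: one holds C5, S7 and H3, the other holds C3 and C4.

At the saddle point the reacting atoms H3, C3, C4, O8, C5 and S7 form a ring of six atoms. I take that saddle point and the minima on both sides as optimised at B3LYP-D3(BJ)/def2-SVP. Every other level I use is a single point on those geometries. Three things are open. How high is the barrier? How large is the reaction energy? How far do these numbers differ from level to level?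

Unless something else is named, an energy here is an electronic energy at B3LYP-D3(BJ)/def2-SVP in the gas phase and a barrier is counted from the reactant at its lowest located minimum. I begin with the level of the geometries. The step has a barrier that comes to 30.9 kcal/mol above the reactant at its lowest located minimum, in electronic energy at B3LYP-D3(BJ)/def2-SVP in the gas phase. Across the step I find a reaction energy that comes to 13.4 kcal/mol between the separate, relaxed molecules of the two sides, in electronic energy at B3LYP-D3(BJ)/def2-SVP in the gas phase.

What does another basis set give? I try B3LYP-D3(BJ)/def2-TZVP. The calculation now has a barrier that comes to 28.7 kcal/mol above the reactant at its lowest located minimum, in electronic energy at B3LYP-D3(BJ)/def2-TZVP//B3LYP-D3(BJ)/def2-SVP in the gas phase. For the two sides I get a reaction energy that comes to 7.5 kcal/mol between the separate, relaxed molecules of the two sides, in electronic energy at B3LYP-D3(BJ)/def2-TZVP//B3LYP-D3(BJ)/def2-SVP in the gas phase. Set against B3LYP-D3(BJ)/def2-SVP, B3LYP-D3(BJ)/def2-TZVP//B3LYP-D3(BJ)/def2-SVP lowers the barrier, counted from the reactant at its lowest located minimum, by 2.2 kcal/mol; both barriers are in electronic energy in the gas phase.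

Next I take B3LYP/6-31G(d). What stands there? The saddle point lies at a barrier that comes to 30.6 kcal/mol above the reactant at its lowest located minimum, in electronic energy at B3LYP/6-31G(d)//B3LYP-D3(BJ)/def2-SVP in the gas phase. The two sides are set apart by a reaction energy that comes to 6.0 kcal/mol between the separate, relaxed molecules of the two sides, in electronic energy at B3LYP/6-31G(d)//B3LYP-D3(BJ)/def2-SVP in the gas phase. Set against B3LYP-D3(BJ)/def2-SVP, B3LYP/6-31G(d)//B3LYP-D3(BJ)/def2-SVP moves the barrier, counted from the reactant at its lowest located minimum, by 0.3 kcal/mol: the two values count as about the same; both barriers are in electronic energy in the gas phase.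

Now I leave the B3LYP levels. What does M06-2X/6-311+G(d,p) give? I note a barrier that comes to 37.3 kcal/mol above the reactant at its lowest located minimum, in electronic energy at M06-2X/6-311+G(d,p)//B3LYP-D3(BJ)/def2-SVP in the gas phase. Beside it I write a reaction energy that comes to 15.3 kcal/mol between the separate, relaxed molecules of the two sides, in electronic energy at M06-2X/6-311+G(d,p)//B3LYP-D3(BJ)/def2-SVP in the gas phase. Set against B3LYP-D3(BJ)/def2-SVP, M06-2X/6-311+G(d,p)//B3LYP-D3(BJ)/def2-SVP raises the barrier, counted from the reactant at its lowest located minimum, by 6.4 kcal/mol; both barriers are in electronic energy in the gas phase.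

One level remains, ωB97M-V/def2-TZVP. How high is the barrier there? This single point yields a barrier that comes to 36.8 kcal/mol above the reactant at its lowest located minimum, in electronic energy at ωB97M-V/def2-TZVP//B3LYP-D3(BJ)/def2-SVP in the gas phase. For the two sides it yields a reaction energy that comes to 12.6 kcal/mol between the separate, relaxed molecules of the two sides, in electronic energy at ωB97M-V/def2-TZVP//B3LYP-D3(BJ)/def2-SVP in the gas phase. Set against B3LYP-D3(BJ)/def2-SVP, ωB97M-V/def2-TZVP//B3LYP-D3(BJ)/def2-SVP raises the barrier, counted from the reactant at its lowest located minimum, by 5.9 kcal/mol; both barriers are in electronic energy in the gas phase.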